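Let us put the step on the board and read it slowly: `o1c(c(C)[c:2](c(C[C@H]2[C@@]3([C@H](CCCC3)CCC2)C)c1=O)[O-:7])C.c1cc(F)ccc1[CH2:1][Br:4]>>o1c(c([c:2](c(C)c1C)[O:7][CH2:1]c1ccc(F)cc1)C[C@H]1[C@@]2([C@@H](CCC1)CCCC2)C)=O.[Br-:4]`. The drawing shows a displacement of halide from an alkyl halide by an aryloxide.

The forecaster pictured O7 reaching C1 from the side opposite the bromine in one step. Let us look at what is drawn. The substrate is a six-membered ring holding one ring oxygen, one carbonyl group and two methyl groups. A methylene group links that ring to a group of two fused six-membered rings. Ring carbon C2 bears O7, which carries the formal negative charge. In the fluorobenzyl bromide, C1 stands between the fluorinated ring and Br4. Two bonds change as drawn: O7-C1 forms and C1-Br4 breaks. In the products O7 bears the fluorobenzyl group and Br4 is a bromide ion.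

The forecaster judged this oxygen a weak nucleophile for an oxyanion. It reasoned that the negative charge was spread through the ring onto the lactone carbonyl. It argued that O7 would have to localize part of that charge to bond. The forecaster thought the electrophile favourable. It expected bromide to be a good leaving group and the benzylic carbon to be open to attack. It expected the ring pi system to stabilize the transition state. The forecaster reasoned that the barrier would come mainly from charge reorganization. It expected the step to be exothermic and only moderately so. The forecaster reasoned that this should favour a slightly early transition state. It argued that the weak nucleophile and the benzylic looseness would keep both partial bonds long.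

With those thoughts on the board, we turn to the calculation. A neural network potential named OrbMol v2 supplied both energies and geometries. Barriers start from the two partners' complex, as gas-phase free energy (298 K, 1 atm, low modes treated after Grimme), except where stated.

How high is the climb? The computation gives a barrier of 15.8 kcal/mol. The blind forecast of 16.0 kcal/mol for the barrier proved 0.2 kcal/mol too high. The path was followed from one initial conformer.

Next we ask where the charge goes. Charges and Wiberg bond orders are from GFN2-xTB. The substrate has given up charge at the saddle point, and the fluorobenzyl bromide has taken up charge at the saddle point.

Turn to the bond that forms. For scale, the board gets O7-C1 measuring 1.45 Å at the product end of the path. Beside that stand O7-C1 with a bond order of 0.32 at the saddle and O7-C1 measuring 2.03 Å at the saddle point. The guess of 2.00 Å for O7-C1 came out 0.03 Å too short.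

The oxygen also has its bond to the ring, and the computation gives C2-O7 with a bond order of 1.32.

That leaves the bond that breaks. We begin with C1-Br4 measuring 1.98 Å at the path's start. Next to it we write C1-Br4 with a bond order of 0.44 at the saddle point and C1-Br4 measuring 2.51 Å at the transition state. The forecast of 2.40 Å for C1-Br4 proved 0.11 Å too short. The potential mimics ωB97M-V in def2-TZVPD.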